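In `CO[c:2]1[cH:1][cH:8]o[cH:5]1.c1coc(C[CH:4]=[O:3])c1>>CO[C:2]1=[CH:1][C@@H:8]2O[C@H:5]1[C@H:4](Cc1ccco1)[O:3]2`, the ring carbon C2 carries a methoxy group and stands next to C5, one of the two ring carbons bound to the furan oxygen; C8, the other one, is joined to C2 through C1. On the second molecule, the aldehyde carbon C4 carries a methylene group that links it to a separate furan ring, and O3 is its carbonyl oxygen.

As drawn, from left to right, this step is a hetero-Diels-Alder reaction of a diene with a heterodienophile.

Two bonds form, C5-C4 and C8-O3. In the product, C2-C1 rises to a double bond and C4-O3 drops to a single bond.

How hard should this be, judged from the structures alone? The forecaster reasoned that the furan ring would have to give up its ring stabilisation. It reasoned that the carbonyl group would be an unactivated partner with no catalyst or acid to polarise it. The methoxy group was thought to help a polar pathway, but it would not bring the step into the range of easy cycloadditions.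

And where should the step end? The forecaster judged that turning the carbonyl double bond and the furan diene into two sigma bonds would be less rewarding than an all-carbon case. It expected the lost ring stabilisation to be repaid only in part. The new carbon-carbon bond and the enol-ether conjugation should still keep the step downhill in electronic energy.

How high is the climb in the calculation? Here the level is ωB97M-V/def2-TZVP//B3LYP-D3(BJ)/def2-SVP in the gas phase, energies are told in electronic energy and a barrier is measured from the separated molecules, save where something else is named. On that footing the calculation gives a barrier of 16.0 kcal/mol in electronic energy above the separated molecules at ωB97M-V/def2-TZVP//B3LYP-D3(BJ)/def2-SVP in the gas phase. The blind forecast of 26.0 kcal/mol for the barrier in electronic energy above the separated molecules at ωB97M-V/def2-TZVP//B3LYP-D3(BJ)/def2-SVP in the gas phase came out 10.0 kcal/mol too high.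

What happens to that figure as the kind of energy changes? Zero-point energy is the vibrational energy that a molecule keeps even in its lowest state. With that term included, the step has a barrier of 18.4 kcal/mol in electronic energy with zero-point energy above the separated molecules at ωB97M-V/def2-TZVP//B3LYP-D3(BJ)/def2-SVP in the gas phase. The enthalpy count brings a barrier of 17.4 kcal/mol in enthalpy above the separated molecules at ωB97M-V/def2-TZVP//B3LYP-D3(BJ)/def2-SVP in the gas phase. Moving on to free energy, the step shows a barrier of 33.1 kcal/mol in free energy (harmonic, 1 atm) above the separated molecules at ωB97M-V/def2-TZVP//B3LYP-D3(BJ)/def2-SVP in the gas phase. A different treatment of the low modes brings a barrier of 33.2 kcal/mol in free energy (low modes after Grimme, 1 atm) above the separated molecules at ωB97M-V/def2-TZVP//B3LYP-D3(BJ)/def2-SVP in the gas phase. The standard state comes next, and the harmonic treatment carries a barrier of 31.2 kcal/mol in free energy (harmonic, 1 M) above the separated molecules at ωB97M-V/def2-TZVP//B3LYP-D3(BJ)/def2-SVP in the gas phase. The low-mode treatment then carries a barrier of 31.3 kcal/mol in free energy (low modes after Grimme, 1 M) above the separated molecules at ωB97M-V/def2-TZVP//B3LYP-D3(BJ)/def2-SVP in the gas phase.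

The count also has a second possible zero, the complex that the two partners form at the reactant end of the path. How far apart do the two zeros lie? Counted from the complex of the two partners the barrier in electronic energy at B3LYP-D3(BJ)/def2-SVP in the gas phase is 8.8 kcal/mol higher than counted from the separated molecules. One caution: in a basis of this size each partner borrows the other's basis functions once the two are close, which lowers the complex and the transition state by a few kcal/mol against the separated molecules (basis-set superposition).

From that complex, the climb comes to a barrier of 22.6 kcal/mol in electronic energy above the complex of the two partners at ωB97M-V/def2-TZVP//B3LYP-D3(BJ)/def2-SVP in the gas phase. In free energy, the same zero brings a barrier of 26.5 kcal/mol in free energy (harmonic, 1 atm) above the complex of the two partners at ωB97M-V/def2-TZVP//B3LYP-D3(BJ)/def2-SVP in the gas phase.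

Where does the step lead? The two sides show a reaction energy of -6.7 kcal/mol in electronic energy between the separate, relaxed molecules of the two sides at ωB97M-V/def2-TZVP//B3LYP-D3(BJ)/def2-SVP in the gas phase. The blind forecast of -5.0 kcal/mol for the reaction energy in electronic energy between the separate, relaxed molecules of the two sides at ωB97M-V/def2-TZVP//B3LYP-D3(BJ)/def2-SVP in the gas phase came out 1.7 kcal/mol too high, which counts as a hit. The path has a reaction energy of 1.6 kcal/mol in electronic energy between the minima at the two ends of the path at ωB97M-V/def2-TZVP//B3LYP-D3(BJ)/def2-SVP in the gas phase. The path also has a reaction energy of 7.8 kcal/mol in electronic energy between the minima at the two ends of the path at B3LYP-D3(BJ)/def2-SVP in the gas phase.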